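Bonds to make and break in `C1COC([S@@+:4]([CH2-:5])[CH2:6][CH3:3])O1>>C1COC([S:4][CH3:5])O1.[CH2:6]=[CH2:3]`: H3-C5 forms, H3-C3 breaks, C6-S4 breaks. As drawn, from left to right, this step is an alpha',beta elimination of a free sulfonium ylide over five centres, the ylide carbon taking the beta hydrogen, giving an alkene and a sulfide. The reactant `[CH2-:5][S@@+:4]([CH2:6][CH3:3])C1OCCO1` is a sulfonium ylide: S4 carries the formal plus charge and C5, a methylene carbon bonded to S4, the formal minus charge. S4 is a stereocentre as drawn and has three carbon neighbours: C5, C6 of an ethyl group, and a ring carbon. That ring has five atoms, two oxygens and three carbons, and the carbon bonded to sulfur stands between the two oxygens and bears one hydrogen. In the ethyl group C6 is the methylene bonded to S4 and C3 is the methyl end, one of whose three hydrogens is H3. In the products C5 is a neutral methyl group on the sulfide sulfur of `CSC1OCCO1`, and C3-C6 rises to a double bond in ethene, `C=C`. In this class one molecule passes through the saddle point; level, geometries and harmonic frequencies: B3LYP-D3(BJ)/def2-SVP, gas phase; both barriers count from the reactant at its lowest located minimum. The zero-point energy is the vibrational energy left at absolute zero; the saddle point's share less the starting point's is added to the electronic barrier. This step's barrier: 12.9 kcal/mol in electronic energy, 10.7 kcal/mol with zero-point energy; the correction is -2.2 kcal/mol. With 62 of the class's steps counted the median correction is -2.2 kcal/mol; four in five range from -2.4 kcal/mol to -1.9 kcal/mol; the step told here lies inside that range. With only the electronic barrier of a further step in hand: take off 2.2 kcal/mol, keep 0.3 kcal/mol as margin; at least four of five counted steps lay inside. Here: 10.7 kcal/mol with the median correction, 10.7 kcal/mol by the calculation: 0.0 kcal/mol apart, inside the margin. With the geometries unchanged, a better level, ωB97M-V/def2-TZVP, gives this step an electronic barrier of 20.8 kcal/mol.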